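The forecaster thought at once of a methyl group that should hop from nitrogen to the neighbouring oxygen. I keep that in mind and read the drawing myself.

The reactant is `C[N+:5](CO)([O-:1])[CH3:4]`. N5 bears a formal positive charge and O1 a formal negative one. N5 is bonded to O1, to the methyl carbon C4, to a second methyl group and to a hydroxymethyl group. The product is `C[N:5](CO)[O:1][CH3:4]`. There both formal charges are gone and C4 is bonded to O1. Two bonds change. C4-O1 forms. C4-N5 breaks. N5 and O1 are bonded on both sides, so the three reacting atoms make a ring of three at the saddle point.

Now the forecast, step by step. The forecaster pictured C4 bridging both heteroatoms in a tight three-membered arrangement. It reasoned that the migrating carbon would have to bond partially to both neighbours with a single pair of electrons, but that count is mistaken: the shift involves a lone pair on O1 as well as the C4-N5 bonding pair. It thought that the lone pair released on nitrogen would develop only late. The forecaster concluded that such a shift should be electronically unfavourable, and it expected a barrier above that of an ordinary nucleophilic substitution. The second methyl group was thought to be a spectator. The forecaster argued that the hydroxyl group could stabilise the oxide oxygen in the reactant, and it expected no comparable help at the bridged transition state. That should push the barrier up somewhat, in the forecaster's view. For the geometry, the forecaster reasoned that the three-centre arrangement would force both partial bonds to be long. It expected the breaking bond to be the more stretched of the two and the forming bond to be slightly shorter. The forecaster judged that the near-symmetric bridging should make the transition state central.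

I turn to the calculation, geometry before energy. The saddle point shows C4-O1 at 1.90 Å and C4-N5 at 1.83 Å at the transition state. I want bond orders next, and I fix what they mean: charges are IAO charges and bond orders are Wiberg bond orders in the IAO basis, at B3LYP-D3(BJ)/def2-SVP on the data set's geometries. The calculation gives a bond order of 0.40 for C4-O1 at the transition state and a bond order of 0.49 for C4-N5. On how far each has changed: C4-O1 stands at 38% of its change in bond order, and C4-N5 stands at 48% of its change in bond order. For the pair, the two forming and breaking bonds have made 43% of their change in bond order on average. The charges come out as a charge of 0.03 e on N5, a charge of -0.15 e on C4 and a charge of -0.58 e on O1.

How high is the saddle point? For that I need a convention: the level is B3LYP-D3/TZVP in the gas phase and the energies are given in electronic energy, unless something else is named; a barrier is counted from the reactant as the data set optimised it on its own. The RGD1 data set reports no path followed from this saddle point at a DFT level; it assigned the saddle point to this reaction with a trained classifier; the energies, at B3LYP-D3/TZVP, are the set's own, and the bond orders and charges are ours, at B3LYP-D3(BJ)/def2-SVP on the set's geometries. The calculation gives a barrier of 61.7 kcal/mol in electronic energy at B3LYP-D3/TZVP in the gas phase (above the reactant as the data set optimised it on its own). Between the two sides it gives a -5.5 kcal/mol reaction energy in electronic energy at B3LYP-D3/TZVP in the gas phase (between the molecules of the two sides, each as the data set optimised it on its own). For the way back it gives a reverse barrier of 67.2 kcal/mol in electronic energy at B3LYP-D3/TZVP in the gas phase (above the product as the data set optimised it on its own).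

Now I go through the items one by one. On the barrier: the blind forecast of 52.0 kcal/mol for the barrier in electronic energy at B3LYP-D3/TZVP in the gas phase (above the reactant as the data set optimised it on its own) lies 9.7 kcal/mol under the calculated value. On the forming bond: the blind forecast of 1.95 Å for C4-O1 at the transition state is 0.05 Å longer than the calculated value and counts as a hit. On the breaking bond: the forecast of 2.05 Å for C4-N5 is 0.22 Å longer than the calculated value. On the position of the saddle point: the blind forecast that the transition state would be central holds: the saddle point is central.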